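`c1cc(-c2ccncc2)[c:1]([N:2]=[N+:4]=[N-:7])[n:9]c1`

As drawn, the azide group sits on C1 of a pyridine ring, N9 is the ring nitrogen bonded directly to C1, and the ring carbon on the other side of C1 bears a second pyridine ring; the reaction reads `c1cc(-c2ccncc2)[c:1]([N:2]=[N+:4]=[N-:7])[n:9]c1>>c1cc(-c2ccncc2)[c:1]2[n:2][n:4][n:7][n:9]2c1`. As drawn, from left to right, this step is an azide-tetrazole ring closure. The reactant is one molecule with two pyridine rings joined by a carbon-carbon bond. The ring that carries the azide group holds the reacting atoms C1 and N9. The second ring is attached through the carbon opposite its own nitrogen, and it carries no further group. N9 bears no substituent in the reactant: its two neighbours are C1 and a ring carbon that bears hydrogen. The azide group is a chain of three nitrogens, N2, N4 and N7, with N2 bonded to C1, a formal positive charge on N4 and a formal negative charge on the terminal atom N7. Double bonds are drawn between N2 and N4 and between N4 and N7. The chain end N7 and the ring nitrogen N9 are linked through N4, N2 and C1, so a bond between them closes a ring. One bond forms in this step, N9-N7. No bond breaks: the atoms of the azide chain stay attached to one another and to C1, and reactant and product are isomers. C1-N2 and N4-N7 are links of the new ring in the product. The product is a bicycle: a tetrazole ring of five atoms, four of them nitrogen and one carbon, fused to a six-membered ring. The two fusion atoms are C1 and N9. In the product N9 is bonded to three ring neighbours: C1, N7 and the ring carbon that bears hydrogen. The drawing of the product carries no formal charges. The pyridyl group stands on the carbon next to C1 in the product as well, and its ring is drawn unchanged on both sides. At B3LYP-D3(BJ)/def2-SVP in the gas phase: electronic energies, counted from the minimum at the reactant end of the path; a bond's progress is the share made of its change in Wiberg bond order between the path's two ends. This step's barrier is 19.6 kcal/mol and its reaction energy -0.9 kcal/mol. The saddle point in numbers: N9-N7 2.01 Å (bond order 0.42). The 382 steps of its class, computed alike, have a median of 36% for how far the forming bond has come at the saddle point, and eight of ten lie between 23% and 39%; here it is 34%: this step lies inside that span. Halved at the median of their reaction energies, +0.9 kcal/mol, these steps show a median of 25% at the saddle points of the half with the lower reaction energies and of 38% in the other half: in this class the bonds have come less far at the saddle points of the steps with the lower reaction energies; this step is of the half with the lower reaction energies. Three classes computed alike, in the order of their median reaction energies, each with that median and with the median of how far the bonds have come at its saddle points: 67 steps of the kind a diimide reduction of an alkyne: -89.5 kcal/mol, 15%; 142 steps of the kind a loss of carbon dioxide from a beta-lactone ([2+2] cycloreversion to an alkene): -14.7 kcal/mol, 59%; this step's own class, 382 steps: +0.9 kcal/mol, 36%. On a next step of this step's class allow for 13 points to either side of the class's median: eight of ten or more of its steps lie within that; less far the lower that next step's reaction energy. At the more reliable ωB97M-V/def2-TZVP the median reaction energy for this step's class would be about -5 kcal/mol in place of +0.9 kcal/mol, so over half of the steps counted for it are downhill, not uphill.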